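Two molecules meet here: the sulfine `CC(=O)/[CH:9]=[S+:6]/[O-:5]` and the alkyne `CC(C)(C)[C:4]#[CH:3]`. In the sulfine, C9 carries a hydrogen and a carbonyl group and is double-bonded to S6, and S6 is joined to O5, with a positive charge drawn on sulfur and a negative charge on oxygen. In the alkyne, C3 and C4 share a triple bond; C3 bears a hydrogen and C4 bears the tert-butyl group. The sulfine has two reactive ends, C9 and O5, and the alkyne has two carbons to receive them, so two bonds form and a ring of five atoms closes. The two carbons of the alkyne are different, and that is the fork: each end of the sulfine can meet either carbon.

One way is drawn as `CC(=O)/[CH:9]=[S+:6]/[O-:5].CC(C)(C)[C:4]#[CH:3]>>CC(=O)[C@H:9]1[S:6][O:5][C:4](C(C)(C)C)=[CH:3]1`. The substituted carbon at oxygen path: this sulfine has two forms, and this step starts from the one with the larger group on carbon across from the oxygen; its barrier and reaction energy count from that form alone. Its new bonds are C9-C3 and O5-C4. In the product, the carbon with the tert-butyl group is bonded to O5, and the carbon with the hydrogen is bonded to C9.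

The other way is drawn as `CC(=O)/[CH:9]=[S+:6]/[O-:5].CC(C)(C)[C:4]#[CH:3]>>CC(=O)[C@@H:9]1[S:6][O:5][CH:3]=[C:4]1C(C)(C)C`. The substituted carbon at carbon path: this sulfine has two forms, and this step starts from the one with the larger group on carbon across from the oxygen; its barrier and reaction energy count from that form alone. Its new bonds are C9-C4 and O5-C3. In this product the places are exchanged: the carbon with the tert-butyl group is bonded to C9, and the carbon with the hydrogen is bonded to O5.

The two products have much in common as drawn. In each, C9-S6 drops to a single bond, C3 and C4 are joined by a double bond, and S6 and O5 stand side by side in the ring. The difference lies in the two new bonds and in the ring position of the tert-butyl group. By bond order is meant the Wiberg bond order in the IAO basis, at B3LYP-D3(BJ)/def2-SVP.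

What do the two transition states look like, and how far has each new bond come? In both, the reacting atoms form a ring of five atoms, and the carbonyl group on C9 is s-trans. The saddle point of the path that joins O5 to C4 shows C9-C3 at 2.11 Å and O5-C4 at 2.33 Å at the transition state of the substituted carbon at oxygen path. In bond order, C9-C3 stands at 38% of its change in bond order, and O5-C4 stands at 23% of its change in bond order.

Now the other saddle point, with C4 facing C9. Its optimised structure has C9-C4 at 2.37 Å and O5-C3 at 2.03 Å at the transition state of the substituted carbon at carbon path. For the bond orders, C9-C4 stands at 30% of its change in bond order, and O5-C3 stands at 32% of its change in bond order.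

How high is each barrier, and which of the two paths has the lower one? What follows is electronic energy at ωB97M-V/def2-TZVP on geometries from B3LYP-D3(BJ)/def2-SVP in the gas phase, with each barrier counted from the separated molecules, wherever nothing else is named. Both barriers appear in one comparison: going from the substituted carbon at carbon path to the substituted carbon at oxygen path lowers the barrier in electronic energy above the separated molecules at ωB97M-V/def2-TZVP//B3LYP-D3(BJ)/def2-SVP in the gas phase by 4.6 kcal/mol, from 23.8 kcal/mol to 19.2 kcal/mol. The substituted carbon at oxygen path is favoured over the substituted carbon at carbon path, of the paths computed.

Where do the transition states stand along their paths? The transition state is early in both paths. Does one new bond run ahead of the other where C4 meets C9? O5-C3 and C9-C4 are about equally far along at the transition state of the substituted carbon at carbon path.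

What do the two rings hold once they have closed? The reaction energy in electronic energy between the separate, relaxed molecules of the two sides at ωB97M-V/def2-TZVP//B3LYP-D3(BJ)/def2-SVP in the gas phase on the substituted carbon at carbon path, -51.7 kcal/mol, is higher than that on the substituted carbon at oxygen path, -55.7 kcal/mol.

And how does the comparison of barriers look at the level of the geometries? The barrier in electronic energy above the separated molecules at B3LYP-D3(BJ)/def2-SVP in the gas phase on the substituted carbon at oxygen path, 9.0 kcal/mol, is lower than that on the substituted carbon at carbon path, 12.4 kcal/mol.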